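Look at the two molecules as drawn. In `C=[C:1]=[O:2]`, C1 is the middle carbon of the cumulene: it carries a methylene end on one side and O2 on the other. In `C[CH:5]=[C:3]=O`, C3 is again a middle carbon, with an oxygen on one side and C5 on the other, and C5 bears a methyl group and one hydrogen. Now compare `C=[C:1]1[O:2][C:3](=O)[C@@H:5]1C`, which has a four-membered ring and an exocyclic methylene. The ring atoms are C1, O2, C3 and C5. C1 keeps its methylene end, C3 keeps its outer oxygen as a carbonyl, and C5 keeps its methyl group. Which bonds have to change? You can read them off: C5-C1 forms and C3-O2 forms. C5-C3 drops to a single bond. C1-O2 drops to a single bond.

As drawn, from left to right, this step is a [2+2] cycloaddition of two ketenes to a 4-alkylidene beta-lactone (the diketene type).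

What can you reason out from these structures alone? The forecaster reasoned that C1 should be the strongly electrophilic carbon of the ketene. It reasoned that C5 should be the nucleophilic end of its cumulene, made richer by the methyl group. The forecaster expected C5 to approach C1 first, with negative charge building on O2 and positive charge on C3. The forecaster concluded that O2 would swing onto C3 only once the carbon-carbon bond was well on its way. The two new bonds should therefore develop out of step, with C5-C1 leading and C3-O2 following. The forecaster pictured two distinct stages on the path, with a zwitterion-like phase behind the barrier before the oxygen would close. The forecaster thought that bending both cumulenes and concentrating charge should cost energy, while the methyl group should help by stabilizing positive character at C3. The forecaster judged that the transition state should be dominated by the partial carbon-carbon bond and should be central, midway between the two ends.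

Before you look at any number, write down your own answers to the same questions. In what order do the bonds change, how high is the barrier, where does the transition state sit, and how many stages does the path have? Now walk with me from the reactant end toward the product end. Energies are given in electronic energy at B3LYP-D3(BJ)/def2-SVP in the gas phase, unless something else is named, and a barrier is counted from the complex of the two partners. The bond orders are of Wiberg's kind, in the IAO basis.

Keep your eye on the two bonds that form, C5-C1 and C3-O2, and read their lengths and bond orders side by side. Our stop on the way up is this one. 26% into the stretch of the path in which the bonds change, the electronic energy at B3LYP-D3(BJ)/def2-SVP in the gas phase stands at 18.6 kcal/mol above the complex of the two partners; C5-C1 is 1.97 Å long (bond order 0.35), C3-O2 is 2.54 Å long (0.06).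

Where, then, is the top of the barrier? The transition state comes at 41% of the stretch of the path in which the bonds change. The blind forecast that the transition state would be central does not hold: judged by how far the bond changes have come, the transition state is early.

And how high is that top? The calculation gives a 22.3 kcal/mol barrier in electronic energy above the complex of the two partners at B3LYP-D3(BJ)/def2-SVP in the gas phase. Beside it stands a 21.8 kcal/mol barrier in electronic energy above the complex of the two partners at ωB97M-V/def2-TZVP//B3LYP-D3(BJ)/def2-SVP in the gas phase. Concerning the height, the blind forecast of 25.0 kcal/mol for the barrier in electronic energy above the complex of the two partners at B3LYP-D3(BJ)/def2-SVP in the gas phase lies 2.7 kcal/mol over the calculated value.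

Now step across the summit and compare the same two distances and the same two bond orders once more. 49% into the stretch of the path in which the bonds change, the electronic energy at B3LYP-D3(BJ)/def2-SVP in the gas phase stands at 20.8 kcal/mol above the complex of the two partners; C5-C1 is 1.64 Å long (bond order 0.75), C3-O2 is 2.25 Å long (0.25). The point at 49% of that stretch is not the path's end: its energy stands 46.6 kcal/mol above the minimum at the product end of the path. Next comes a -25.8 kcal/mol reaction energy in electronic energy between the minima at the two ends of the path at B3LYP-D3(BJ)/def2-SVP in the gas phase.

Do the two bonds change together, or one after the other? C5-C1 reaches half of its change at 35% of the stretch of the path in which the bonds change. C3-O2 reaches half of its change at 68% of that stretch. On the sequence, the blind forecast that C5-C1 would change before C3-O2 along the path holds: along the path C3-O2 lags behind C5-C1.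

And what shape does the whole stretch have? The forecast that the path would run in two stages does not hold: along the path the bonds change in one stage.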